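Start with what hangs on the ring of `O=[S@@:7]1[CH2:3][C:8](c2ccc(F)cc2)=[CH:4][CH2:2][O:9]1`. C8 carries a phenyl ring with a fluorine para to the point of attachment, and C8 is doubly bonded to C4, which holds one hydrogen. C3 is a methylene group sitting between C8 and S7. C2 is another methylene group, sitting between C4 and O9. S7 has an oxygen of its own outside the ring, doubly bonded, and inside the ring S7 is singly bonded to O9. Counting round, S7, C3, C8, C4, C2 and O9 make a six-membered ring, with sulfur and oxygen side by side. S7 is drawn with a defined configuration. C3 and C2 carry no substituent beyond their hydrogens. The aryl group on C8 is the one carbon substituent on the ring, and C8 lies next to C3. C4, with its single hydrogen, lies next to C2. The fluorine sits on the phenyl ring, on none of the ring atoms of the sultine.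

Written out, the step is `O=[S@@:7]1[CH2:3][C:8](c2ccc(F)cc2)=[CH:4][CH2:2][O:9]1>>O=[S:7]=[O:9].Fc1ccc([C:8](=[CH2:3])[CH:4]=[CH2:2])cc1`.

The step drawn here, read from left to right, is a retro-hetero-Diels-Alder loss of sulfur dioxide from a sultine to a diene.

One molecule goes in and two come out. Two bonds break: C3-S7 breaks and C2-O9 breaks. Those are the two links that tie the sulfur and its oxygens to the carbon chain, so the ring opens at both of them in the same step. O9 stays on sulfur: O9-S7 rises to a double bond, and S7 with its two oxygens comes away as sulfur dioxide, `O=S=O`. The carbons C3, C8, C4 and C2 stay joined in a chain. C3-C8 rises to a double bond, C4-C2 rises to a double bond, and C8-C4 drops to a single bond. The carbon framework comes out as the diene `[CH2:2]=[CH:4][C:8](=[CH2:3])c1ccc(F)cc1`, with C3 and C2 as its two methylene ends and the fluorophenyl group still on C8, now an inner carbon of the diene. No hydrogen changes its place. At the saddle point the reacting atoms form a ring of six atoms, and its shape is endo.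

How far a bond has come means the share that it has made of its change in Wiberg bond order between the path's two ends; energies are electronic, at B3LYP-D3(BJ)/def2-SVP, in the gas phase, counted from the minimum at the reactant end of the path.

18.6 kcal/mol up to the saddle point, +9.3 kcal/mol from end to end of the path.

At the saddle point C3-S7 measures 2.20 Å (bond order 0.46) and C2-O9 measures 2.02 Å (bond order 0.36).

On the mean the two breaking bonds have come 57% of their way at the saddle point; the 276 steps of its class computed alike show a median of 55%, eight of ten between 53% and 57%: this step lies at the upper edge of that span, within a point of its end.

Up to a reaction energy of +7.3 kcal/mol, their median, these steps make up the less uphill half, with saddle points at a median of 54%; the other half at 56%: in this class the bonds have come less far at the saddle points of the less uphill steps; this step is of the more uphill half.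

Taken class by class, 167 classes computed alike: the classes' saddle points lie at a median of 26% in the third with the most downhill median reaction energies (-107.9 kcal/mol to -35.0 kcal/mol), 39% in the middle third, 51% in the third at the uphill end (-7.8 kcal/mol to +38.4 kcal/mol); this step's class, at +7.3 kcal/mol, belongs to the last third; for related steps textbooks know this direction, the more downhill the earlier the saddle point, as the Hammond postulate.

In this step's class the bonds have come within 2 points of the class's median in eight of ten or more of the steps: so much to allow for on a next step of the class; less far the less uphill that next step is.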